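Which groups stand on the reacting atoms? The diene `CO[c:2]1[cH:6][cH:3]o[cH:9]1` is a ring of five atoms, with the ring oxygen between C3 and C9. A methoxy group sits on C2, the ring carbon next to C9. C3 has C6 as its carbon neighbour, and C6 carries a hydrogen and no group. The dienophile `CO/[CH:5]=[CH:1]/C#N` is a trans alkene with a methoxy group on C5 and a cyano group on C1.

Which bonds can form? The ends of the diene are C3 and C9, and the ends of the alkene are C1 and C5. That leaves two ways to pair them. In the para pairing, drawn as `CO[c:2]1[cH:6][cH:3]o[cH:9]1.CO/[CH:5]=[CH:1]/C#N>>CO[C:2]1=[CH:6][C@H:3]2O[C@@H:9]1[C@H:5](OC)[C@H:1]2C#N`, C3-C1 and C9-C5 form. In the meta pairing, drawn as `CO[c:2]1[cH:6][cH:3]o[cH:9]1.CO/[CH:5]=[CH:1]/C#N>>CO[C:2]1=[CH:6][C@@H:3]2O[C@H:9]1[C@H:1](C#N)[C@H:5]2OC`, C3-C5 and C9-C1 form. In both pairings C6-C2 rises to a double bond, while C3-C6, C2-C9 and C1-C5 each drop to a single bond.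

What separates paths that make the same bonds? Each pairing goes by two names, endo and exo, with the cyano group as the reference. That gives four paths: endo para, exo para, endo meta and exo meta. The two reactions drawn above are the endo members. The exo para product is `COC1=C[C@@H]2O[C@H]1[C@H](OC)[C@H]2C#N`, and the exo meta product is `COC1=C[C@@H]2O[C@H]1[C@@H](C#N)[C@@H]2OC`. In all four paths the reacting atoms form a ring of six atoms at the transition state.

What might one expect from the structures alone? The forecaster reasoned that both groups of the alkene would polarize it the same way. C5 was expected to be the electron-poor end and C1 the electron-rich one. The forecaster expected the methoxy group on C2 to enrich C9 most strongly. The best match should therefore join C9 to C5 and C3 to C1, the para pairing. The meta paths were expected to sit above the para paths. The forecaster reasoned that the exo arrangement would press the alkene's methoxy group against the furan ring. Exo should then lie slightly above endo for either pairing. The forecaster judged that the split between pairings would outweigh the split between endo and exo. The expected sequence of rising barriers was endo para, exo para, endo meta, exo meta.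

Unless something else is named, an energy here is an electronic energy at ωB97M-V/def2-TZVP on geometries from B3LYP-D3(BJ)/def2-SVP in the gas phase and a barrier is counted from the separated molecules. On the four barriers, the blind forecast that the barriers would rise in the order the endo para path, the exo para path, the endo meta path and the exo meta path holds as far as the calculation tells them apart: in rising order of the barrier in electronic energy above the separated molecules at ωB97M-V/def2-TZVP//B3LYP-D3(BJ)/def2-SVP in the gas phase: the endo para path, 21.8 kcal/mol; the exo meta path, 23.4 kcal/mol, and the exo para path, 23.6 kcal/mol, and the endo meta path, 23.9 kcal/mol, about the same.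

How do the paths compare with the endo para path? For the exo meta path, the barrier in electronic energy above the separated molecules at ωB97M-V/def2-TZVP//B3LYP-D3(BJ)/def2-SVP in the gas phase of the exo meta path lies 1.6 kcal/mol above that of the endo para path. The endo para path is favoured over the exo meta path, of the paths computed. For the exo para path, the barrier in electronic energy above the separated molecules at ωB97M-V/def2-TZVP//B3LYP-D3(BJ)/def2-SVP in the gas phase of the exo para path lies 1.8 kcal/mol above that of the endo para path. For the endo meta path, the barrier in electronic energy above the separated molecules at ωB97M-V/def2-TZVP//B3LYP-D3(BJ)/def2-SVP in the gas phase of the endo meta path lies 2.1 kcal/mol above that of the endo para path. The four paths span a range of 2.1 kcal/mol between the lowest and the highest value of the barrier in electronic energy above the separated molecules at ωB97M-V/def2-TZVP//B3LYP-D3(BJ)/def2-SVP in the gas phase in the series.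

How far have the new bonds come at each transition state? The bond orders are of Wiberg's kind, in the IAO basis, at B3LYP-D3(BJ)/def2-SVP. C3-C1 has covered 32% of the way to its product bond order at the transition state of the endo para path, and C9-C5 has covered 67% of the way to its product bond order. At the transition state of the endo para path, C9-C5 is further along than C3-C1. The exo member of the para pairing makes the same two bonds: C3-C1 has covered 36% of the way to its product bond order at the transition state of the exo para path, and C9-C5 has covered 61% of the way to its product bond order. At the transition state of the exo para path, C3-C1 is less advanced than C9-C5. Turning to the meta pairing, C3-C5 has covered 57% of the way to its product bond order at the transition state of the endo meta path, and C9-C1 has covered 37% of the way to its product bond order. The exo member has its own pair of values: C3-C5 has covered 49% of the way to its product bond order at the transition state of the exo meta path, and C9-C1 has covered 43% of the way to its product bond order.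

Where on the path do these saddle points lie? The transition state is central in all four paths.

How evenly do the two new bonds form? In rising order of the synchronicity at the transition state: the endo para path, 0.65; the exo para path, 0.74, and the endo meta path, 0.79, about the same; the exo meta path, 0.93.

What of the products? In rising order of the reaction energy in electronic energy between the separate, relaxed molecules of the two sides at ωB97M-V/def2-TZVP//B3LYP-D3(BJ)/def2-SVP in the gas phase: the endo para path, -14.6 kcal/mol, and the endo meta path, -14.5 kcal/mol, and the exo para path, -14.3 kcal/mol, and the exo meta path, -13.9 kcal/mol, about the same.

A second set of barriers comes with the method of the geometries. The calculation comes to a barrier of 17.7 kcal/mol in electronic energy above the separated molecules at B3LYP-D3(BJ)/def2-SVP in the gas phase on the endo para path. Beside it stands a barrier of 20.1 kcal/mol in electronic energy above the separated molecules at B3LYP-D3(BJ)/def2-SVP in the gas phase on the exo para path. The meta pairing has a barrier of 20.1 kcal/mol in electronic energy above the separated molecules at B3LYP-D3(BJ)/def2-SVP in the gas phase on the endo meta path. Its exo member has a barrier of 20.7 kcal/mol in electronic energy above the separated molecules at B3LYP-D3(BJ)/def2-SVP in the gas phase on the exo meta path.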